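Take nothing on trust, and begin with the drawing alone. The reaction as drawn is `COC[C:5]1=[C:3](C#N)[C@H:2]2O[C@@H:9]1[CH:6]=[CH:7]2>>COC[C:5]#[C:3]C#N.o1[cH:2][cH:7][cH:6][cH:9]1`. C3 carries a cyano group and C5 carries a methoxymethyl group, and these two carbons are joined to each other by a double bond. C2 and C9, the carbons next to them, each carry one hydrogen, and each is bonded to the bridging oxygen. C2 is also bonded to C3 and C7, and C9 is also bonded to C5 and C6. C6 and C7 share the second double bond of the bicycle, and each of them bears one hydrogen.

Now check the right-hand side. The alkyne `COC[C:5]#[C:3]C#N` keeps the cyano group and the methoxymethyl group, with C5-C3 drawn as a triple bond. The furan `[cH:6]1[cH:7][cH:2]o[cH:9]1` keeps the oxygen and the four carbons C2, C7, C6 and C9. The furan is a five-membered ring. Two bonds break, C2-C3 and C9-C5. The step drawn here, read from left to right, is a retro-Diels-Alder loss of an alkyne from a 7-oxanorbornadiene to a furan.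

A drawing carries no heights and no distances, so the terms of the count have to be fixed. Barriers are counted from the minimum at the reactant end of the path; unless something else is named they are given in electronic energy, in the gas phase, at B3LYP-D3(BJ)/def2-SVP. The bond orders are of Wiberg's kind, in the IAO basis.

Start with the two breaking bonds, C2-C3 and C9-C5. Where does the transition state lie? The transition state lies at 47% of the stretch of the path in which the bonds change. How long are C2-C3 and C9-C5 at that place, and what bond orders do they keep? At 47% of the stretch of the path in which the bonds change the electronic energy at B3LYP-D3(BJ)/def2-SVP in the gas phase is 31.0 kcal/mol above the minimum at the reactant end of the path, with C2-C3 at 2.31 Å (bond order 0.30), C9-C5 at 2.00 Å (0.47). How high does that barrier stand, and what does a second level make of it? The climb comes out as a barrier of 31.0 kcal/mol in electronic energy above the minimum at the reactant end of the path at B3LYP-D3(BJ)/def2-SVP in the gas phase, set beside a barrier of 38.3 kcal/mol in electronic energy above the minimum at the reactant end of the path at ωB97M-V/def2-TZVP//B3LYP-D3(BJ)/def2-SVP in the gas phase.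

A place on the stretch is one measure; a sceptic asks for the other. How far have the bond changes come at that transition state? Judged by how far the bond changes have come at the transition state, 59% on average (under 40% early, over 60% late), the transition state is central; the per cent of the stretch says where it lies on the way, which is another measure. Along the path the bonds change in one stage.

What is left of C2-C3 and C9-C5 at the point to check now? At 73% of the stretch of the path in which the bonds change the electronic energy at B3LYP-D3(BJ)/def2-SVP in the gas phase is 24.9 kcal/mol above the minimum at the reactant end of the path, with C2-C3 at 2.57 Å (bond order 0.10), C9-C5 at 2.34 Å (0.16). At 73% of that stretch the path is not yet at its end: the energy there lies 16.5 kcal/mol above the minimum at the product end of the path. The calculation gives an 8.4 kcal/mol reaction energy in electronic energy between the minima at the two ends of the path at B3LYP-D3(BJ)/def2-SVP in the gas phase.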